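`C[Si-:6](C)[S@H+:5]C1(c2cccc(Cl)c2)CC1>>C[SiH:6](C)[S:5]C1(c2cccc(Cl)c2)CC1`

`C[Si-:6](C)[S@@H+:5]C1(c2c(F)c(F)c(F)c(F)c2F)CC1>>C[SiH:6](C)[S:5]C1(c2c(F)c(F)c(F)c(F)c2F)CC1`

Read from left to right, both reactions drawn here are of one class: each is a shift of a hydrogen from sulfur to silicon in the Lewis adduct of a silylene with a single thiol molecule, the second half of the insertion into the S-H bond, computed in the gas phase.

The 3-chlorophenyl member and the pentafluorophenyl member share one reacting core. In each reactant, a silicon atom, Si6, carries two methyl groups and is bonded to the sulfur atom S5; as drawn, Si6 bears a formal negative charge and S5 a formal positive charge. S5 has two further substituents: the hydrogen H5 and a carbon of a cyclopropane ring. In both reactions the Si6-H5 bond forms and the S5-H5 bond breaks. Si6 and S5 are joined by a bond drawn single in reactant and product alike. The cyclopropane carbon bonded to S5 also bears an aryl ring, and this aryl ring is the one group that is changed. In the 3-chlorophenyl member it carries one chlorine atom at the position meta to the cyclopropane ring; in the pentafluorophenyl member, fluorine atoms occupy all five free ring positions. The aryl ring sits on the carbon next to S5, two bonds from S5 and three bonds from Si6, and none of its bonds is among those that form or break. Each product is a neutral molecule with no formal charges: Si6 holds two methyl groups, the former H5 and S5, and S5 links Si6 to the cyclopropane carbon.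

Both members' barriers are counted from the reactant at its lowest located minimum; which barrier is the lower is said only for gaps over 1.0 kcal/mol; the energies at both levels rest on the geometries optimised at B3LYP-D3(BJ)/def2-SVP; the kind of energy and the medium stay the same throughout: electronic energy, in the gas phase. At M06-2X/def2-TZVP one finds a barrier of 14.4 kcal/mol for the 3-chlorophenyl member and of 12.8 kcal/mol for the pentafluorophenyl member; the gap is 1.6 kcal/mol, and the lower barrier is the pentafluorophenyl member's. At ωB97M-V/def2-TZVP, the 3-chlorophenyl member has a barrier of 15.3 kcal/mol and the pentafluorophenyl member one of 14.0 kcal/mol; the pentafluorophenyl member's is the lower by 1.3 kcal/mol. With the change of level the 3-chlorophenyl member's barrier moves by +0.9 kcal/mol and the pentafluorophenyl member's by +1.2 kcal/mol; the gap, the pentafluorophenyl member's barrier less the 3-chlorophenyl member's, goes from -1.6 kcal/mol to -1.3 kcal/mol: a move of 0.3 kcal/mol. Among 123 counted pairs that 117 reactions of the class form, 1.1 kcal/mol is the median size of a barrier's move and 0.1 kcal/mol that of a gap's; eight of ten gaps move by 0.3 kcal/mol or less; of the 61 pairs whose gap is called at M06-2X/def2-TZVP, the order at ωB97M-V/def2-TZVP is the same in 57, the reverse in none and too close to call in 4; this pair is one of those counted. Should a further pair of this class come up, the gap at ωB97M-V/def2-TZVP is usually found within 0.3 kcal/mol of the gap at M06-2X/def2-TZVP; a barrier by itself moves by 1.1 kcal/mol in the median, at least twice as far as a gap (0.1 kcal/mol); none of these numbers says how accurate either level is. Worked on this pair: a move of 0.3 kcal/mol, within the allowance of 0.3 kcal/mol; and the order stands: the lower barrier is the pentafluorophenyl member's at M06-2X/def2-TZVP and at ωB97M-V/def2-TZVP.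

How often such an estimate holds was counted on some computed cases of the class; for further cases it may hold less often.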